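`[CH2:1]=[S+:8][O-:9].C[C:3](C)=[CH:4]c1ncco1`

How far along its path does the saddle point of this step lie, and how does that place stand among the steps of its class?

Two methyl groups sit on C3 of the alkene `C[C:3](C)=[CH:4]c1ncco1`, and C4, the other alkene carbon, bears one hydrogen and an oxazole ring. That ring is attached to C4 through its carbon between the ring nitrogen and the ring oxygen. The sulfine `[CH2:1]=[S+:8][O-:9]` has hydrogens as the only substituents at its carbon: C1 is a methylene end, doubly bonded to S8. S8 carries a formal positive charge and is singly bonded to O9, a terminal oxygen with a formal negative charge. The reaction as drawn is `[CH2:1]=[S+:8][O-:9].C[C:3](C)=[CH:4]c1ncco1>>C[C:3]1(C)[O:9][S:8][CH2:1][C@@H:4]1c1ncco1`. As drawn, from left to right, this step is a 1,3-dipolar cycloaddition of a sulfine (a thiocarbonyl oxide) to an alkene.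

Reading the two sides against each other, two new bonds appear between the molecules. C1-C4 forms between the methylene end of the sulfine and the carbon that bears the oxazole ring. O9-C3 forms between the terminal oxygen and the carbon that bears the two methyl groups. C1-S8 drops to a single bond, and C4-C3 drops to a single bond. S8 and O9 stay joined, by a bond drawn single on both sides of the reaction. The formal charges on S8 and O9 are absent from the product `C[C:3]1(C)[O:9][S:8][CH2:1][C@@H:4]1c1ncco1`. Its ring has five members, which run C3, O9, S8, C1, C4 around the ring. In the product C3 carries no hydrogen: its four neighbours are the two methyl groups, O9 and C4. C4 has the hydrogen, the oxazole ring, C1 and C3 as neighbours, and it is drawn as a stereocentre. C1 keeps its two hydrogens and has S8 and C4 as neighbours. S8 has two neighbours, C1 and O9. As drawn, no bond of the oxazole ring changes, and none to a methyl group. At the saddle point the reacting atoms C1, S8, O9, C3 and C4 form a ring of five atoms, and the shape is exo. How far have C1-C4 and O9-C3 come at that point?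

A bond's progress is the share made of its change in Wiberg bond order from end to end of the path; the energies, electronic, in the gas phase, at B3LYP-D3(BJ)/def2-SVP, count from the complex of the two partners. The barrier comes to 18.3 kcal/mol, the reaction energy to -31.7 kcal/mol. The saddle point in numbers: C1-C4 2.26 Å (bond order 0.36) and O9-C3 2.16 Å (bond order 0.30). The 299 steps of its class, computed alike, have a median of 37% for how far the two forming bonds have come at the saddle point, and eight of ten lie between 33% and 39%; here it is 34% on the mean: this step lies at the lower edge of that span, within a point of its end. Up to a reaction energy of -30.6 kcal/mol, their median, these steps make up the more downhill half, with saddle points at a median of 36%; the other half at 38%: in this class the bonds have come less far at the saddle points of the more downhill steps; this step is of the more downhill half. The 87 classes computed alike, cut in three by their median reaction energies: in the most downhill third (-107.9 kcal/mol to -31.5 kcal/mol) the classes' saddle points lie at a median of 27%, in the middle third at 39%, in the third at the uphill end (-9.5 kcal/mol to +39.7 kcal/mol) at 51%; this step's class, at -30.6 kcal/mol, is of the middle third; for related steps textbooks know this direction, the more downhill the earlier the saddle point, as the Hammond postulate. A next step of this step's class has 4 points to allow for around the class's median: eight of ten or more of its steps keep within that; less far the more downhill that next step is. At the more reliable ωB97M-V/def2-TZVP the median reaction energy for this step's class would be about -27 kcal/mol in place of -30.6 kcal/mol.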